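Here is today's case; start with the groups that stand on the reacting atoms: `C[N:9]([SiH3:6])[C:1](OCC#N)=[O:4]>>C/[N:9]=[C:1](\OCC#N)[O:4][SiH3:6]`. On the left, N9 carries three substituents: a methyl group, a silyl group whose silicon is Si6, and the carbonyl carbon C1. What stands next to N9? C1 has a double bond to O4 and a single bond to a second oxygen. That second oxygen leads through a methylene to the cyano group, and you will find no labelled atom anywhere along this arm.

Now read the right-hand side. Where has Si6 gone? You find it on O4. N9 keeps its methyl group and has a double bond to C1, and C1-O4 is drawn as a single bond. The arm with the cyano group stands on C1 exactly as it did on the left.

So what has to happen? The silyl group leaves the nitrogen and arrives on the carbonyl oxygen. Is a second molecule involved? No: left and right hold the same atoms, and no atom on either side bears a formal charge. Count the changes: one bond forms, one bond breaks, and two bonds change order. Si6-O4 forms and Si6-N9 breaks. N9-C1 rises to a double bond and C1-O4 drops to a single bond. Both N9 and O4 are bonded to C1 on both sides of the arrow, so Si6 is the one atom that changes its point of attachment.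

How high is the barrier for this transfer of Si6 from N9 to O4? Energies are electronic, at B3LYP-D3(BJ)/def2-SVP; the barrier is counted from the minimum at the reactant end of the path; each number in a solvent rests on single points at the gas-phase geometries and is set against the gas phase; 0.5 kcal/mol or less counts as about the same. The calculation finds a barrier of 21.6 kcal/mol in the gas phase for this transfer. The saddle point in question is the one on the path that carries Si6 between N9 and O4. In the conductor-like model acetonitrile raises the barrier by 0.2 kcal/mol and toluene raises it by 0.1 kcal/mol: both count as about the same as in the gas phase. In SMD acetonitrile lowers the barrier by 0.2 kcal/mol and toluene raises it by 0.1 kcal/mol: both count as about the same as in the gas phase. For each solvent the two continuum models, the conductor-like one and SMD, give barriers within 0.5 kcal/mol of each other. Charges are IAO charges. The labelled atoms as drawn are the carbonyl carbon C1, its oxygen O4, the nitrogen N9 and the silicon Si6, and at them Si6-O4 forms, Si6-N9 breaks, N9-C1 rises to a double bond and C1-O4 drops to a single bond. The labelled atoms bear about as much charge, whatever its sign, at the transition state as at the reactant end of the path. Of every 100 steps computed alike whose labelled atoms bear about as much charge, signs aside, at the transition state, acetonitrile in the conductor-like model lowers the barrier in 51, leaves it about the same in 33 and raises it in 16: this step is one of the 33 with about the same barrier; in SMD acetonitrile leaves this step's barrier about the same.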